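How far apart do the two computed barriers of the step `CC(O)C1(C)N[CH:3]1[OH:1]>>CC(O)C1(C)N[C:3]1=[O:1].[H][H]` lie, and what do they say for a next step of its class? C3 bears the hydroxyl oxygen O1 and the hydrogen H3, and its two remaining bonds tie it into a three-membered ring, to the ring nitrogen and to the second ring carbon. The class of this step gathers steps that start from one molecule, drawn from two public data sets and recomputed alike, in each of which, as here, a hydrogen-hydrogen bond forms, a carbon-hydrogen bond breaks, a hydrogen-oxygen bond breaks and a carbon-oxygen single bond becomes a double bond. The sorting looks at the changing bonds and at which of them share an atom, at nothing beyond in the molecule; the members hold up to 9 non-hydrogen atoms. The reactant `CC(O)C1(C)N[CH:3]1[OH:1]` is one molecule whose ring nitrogen carries a single hydrogen. The second ring carbon bears a methyl group and a side chain of two carbons, a secondary alcohol with its own hydroxyl group. C3-H3 breaks and O1-H1 breaks, H1-H3 forms, and the two hydrogens depart as the molecule `[H][H]`. At the saddle point C3, O1, H1 and H3 form a ring of four atoms. The product `CC(O)C1(C)N[C:3]1=[O:1]` is a cyclic amide: C3-O1 rises to a double bond, C3 now bears the oxygen and its two ring neighbours, and O1 carries no hydrogen. Electronic energies in the gas phase, barriers from the minimum at the reactant end of the path; both levels on geometries from B3LYP-D3(BJ)/def2-SVP. +3.3 kcal/mol: by so much this step's barrier moves from B3LYP-D3(BJ)/def2-SVP, 90.4 kcal/mol, to ωB97M-V/def2-TZVP, 93.7 kcal/mol. For that change the class's median is +2.6 kcal/mol over 106 steps computed alike; eight of ten lie between +1.9 kcal/mol and +5.4 kcal/mol; this step lies inside that span. Here the allowance outweighs the class's median move, +2.6 kcal/mol; for a next step computed alike expect the barrier at ωB97M-V/def2-TZVP within 2.8 kcal/mol of its barrier at B3LYP-D3(BJ)/def2-SVP plus the class's median: eight of ten or more of the counted steps lay inside. This step's own barriers, 90.4 kcal/mol at B3LYP-D3(BJ)/def2-SVP and 93.7 kcal/mol at ωB97M-V/def2-TZVP, differ by 3.3 kcal/mol; once the median is added the distance is 0.7 kcal/mol (the sum: 93.0 kcal/mol): within the allowance. This step is itself among the 106 steps counted.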